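`CCC[CH2:1][S:7][S@:6](C(C)(C)C)=[O:9]`

One group differs, and I start there. The group on C1 is propyl in one reaction and 2-furyl in the other. Everything else stays the same. I write both out. The propyl member is `CCC[CH2:1][S:7][S@:6](C(C)(C)C)=[O:9]>>CCC[CH:1]=[S:7].CC(C)(C)[S:6][OH:9]`. The 2-furyl member is `CC(C)(C)[S@:6](=[O:9])[S:7][CH2:1]c1ccco1>>CC(C)(C)[S:6][OH:9].c1coc([CH:1]=[S:7])c1`.

Now I read the drawn bonds. H1-C1 breaks. H1-O9 forms. S7-S6 breaks. C1-S7 rises to a double bond. S6-O9 drops to a single bond. H1 travels from C1 to O9, and I count the reacting atoms: H1, C1, S7, S6, O9. At the transition state they form a ring of five atoms.

The changed group stands directly on C1, an atom that loses a bond. S7-S6 sits one atom away from C1. That gives me three questions. What does the swap do to the barrier? How far has the hydrogen transfer come in each member? How far has S7-S6 come in each?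

I fix my footing for the energies: energies are given in electronic energy at ωB97M-V/def2-TZVP//B3LYP-D3(BJ)/def2-SVP in the gas phase and a barrier is counted from the reactant at its lowest located minimum, unless something else is named. I take the barrier now. In the calculation, going from the propyl member to the 2-furyl member lowers the barrier in electronic energy above the reactant at its lowest located minimum at ωB97M-V/def2-TZVP//B3LYP-D3(BJ)/def2-SVP in the gas phase by 2.3 kcal/mol, from 27.8 kcal/mol to 25.5 kcal/mol.

Next, the two transition states. I need a yardstick for bond change: by bond order is meant the Wiberg bond order in the IAO basis, at B3LYP-D3(BJ)/def2-SVP. I begin at C1, where the group stands, and ask about the hydrogen in transit. H1-C1 and H1-O9 are about equally far along at the transition state of the propyl member. Turning to the other member, at the transition state of the 2-furyl member, H1-C1 and H1-O9 are about equally far along. I set the pair side by side: the two members are about the same in the mean share of their change in bond order that the three forming and breaking bonds have made, the share of its change in bond order that H1-O9 has made, the share of its change in bond order that H1-C1 has made and the synchronicity, all at the transition state.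

Now I move one atom out from C1 and ask about S7-S6. Here the calculation finds that the share of its change in bond order that S7-S6 has made at the transition state of the propyl member, 52%, is larger than that at the transition state of the 2-furyl member, 46%. And the place of the saddle point on the path? The transition state is central in both members.

Where does each step end? The propyl member gives `CCCC=S` and the 2-furyl member gives `S=Cc1ccco1`, each beside the same partner, `CC(C)(C)SO`. For these separated products, the reaction energy in electronic energy between the separate, relaxed molecules of the two sides at ωB97M-V/def2-TZVP//B3LYP-D3(BJ)/def2-SVP in the gas phase for the propyl member, 21.3 kcal/mol, is higher than that for the 2-furyl member, 17.3 kcal/mol.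

One look remains, back at the barrier, with the energy taken at the geometry's own level: the barrier in electronic energy above the reactant at its lowest located minimum at B3LYP-D3(BJ)/def2-SVP in the gas phase for the 2-furyl member, 14.8 kcal/mol, is lower than that for the propyl member, 17.2 kcal/mol.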